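`O=C1CC[N+:1](=[CH2:9])[N-:2]1.COC[C:8]#[CH:6]`

Student: What actually happens, bond by bond, when these two molecules join?

Tutor: Start with the bonds that have to be made, C9-C6 and N2-C8, and read them off the reaction as drawn: `O=C1CC[N+:1](=[CH2:9])[N-:2]1.COC[C:8]#[CH:6]>>COC[C:8]1=[CH:6][CH2:9][N:1]2CCC(=O)[N:2]21`. Look also at C9-N1, which drops to a single bond, and at C6-C8, which goes from a triple bond to a double bond.

Now take each molecule in turn. The one on the left is a ring that holds a carbonyl group, and N1 and N2 are bonded to each other within it. N1 carries the formal positive charge and a double bond to the methylene carbon C9. N2 carries the formal negative charge and is bonded to the carbonyl carbon of the ring. The molecule on the right is a terminal alkyne: C6 carries a hydrogen, and C8 carries the methoxymethyl group.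

C9 comes to be bonded to C6 and N2 to C8, so a new ring closes through N1. The product holds two five-membered rings that share one nitrogen-nitrogen bond, and neither nitrogen bears a formal charge there.

The step drawn here, read from left to right, is a 1,3-dipolar cycloaddition of an azomethine imine to an alkyne.

Two conventions come into play from here on. For the energies, the level is B3LYP-D3(BJ)/def2-SVP in the gas phase, the energies are given in electronic energy and a barrier is counted from the complex of the two partners, unless something else is named. For the bonds, the bond orders are of Wiberg's kind, in the IAO basis.

Where does the transition state lie? Early or late is judged here by the bond orders: on average the two forming bonds have come 28% of their way at the transition state (early under 40%, late over 60%), which makes it early; the place on the way, in per cent of the stretch, is a second measure. By that second measure, 34% of the stretch of the path in which the bonds change lies before the transition state.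

Look at C9 and C6, then at N2 and C8, at that transition state: once 34% of the stretch of the path in which the bonds change lies behind, the electronic energy at B3LYP-D3(BJ)/def2-SVP in the gas phase has come to 11.1 kcal/mol above the complex of the two partners; C9-C6 measures 2.14 Å (bond order 0.36), N2-C8 measures 2.37 Å (0.22). The climb to this transition state comes out as a barrier of 11.1 kcal/mol in electronic energy above the complex of the two partners at B3LYP-D3(BJ)/def2-SVP in the gas phase. Beside it stands a barrier of 14.2 kcal/mol in electronic energy above the complex of the two partners at ωB97M-V/def2-TZVP//B3LYP-D3(BJ)/def2-SVP in the gas phase.

Do C9-C6 and N2-C8 change together or one after the other? Along the path N2-C8 lags behind C9-C6. Along that same stretch, C9-C6 has made half of its change by 42% of the stretch of the path in which the bonds change, and N2-C8 has made half of its change by 62% of that stretch. For the profile as a whole, the path runs in one stage.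

Take up C9-C6 and N2-C8 once more: once 99% of the stretch of the path in which the bonds change lies behind, the electronic energy at B3LYP-D3(BJ)/def2-SVP in the gas phase has come to 37.9 kcal/mol below the complex of the two partners; C9-C6 measures 1.53 Å (bond order 1.00), N2-C8 measures 1.51 Å (0.98). Note that the point at 99% of that stretch is not the path's end: its energy stands 16.9 kcal/mol above the minimum at the product end of the path. For the step as drawn, the calculation gives a -54.8 kcal/mol reaction energy in electronic energy between the minima at the two ends of the path at B3LYP-D3(BJ)/def2-SVP in the gas phase.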